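`C[N:6]([C:2]#N)[C:1](O)=[O:5]`

Bonds to make and break, for my notes: C2-O5 and N6-C2 in `C[N:6]([C:2]#N)[C:1](O)=[O:5]>>C/[N:6]=[C:1](\O)[O:5][C:2]#N`. In this step, as in every member of its class, a carbon-oxygen bond forms, a carbon-nitrogen bond breaks, a carbon-nitrogen single bond becomes a double bond and a carbon-oxygen double bond becomes a single bond; the members are steps that start from one molecule, all from two public data sets and recomputed here. Membership goes by the changing bonds and by which of them share an atom, not by what else the molecule bears; the largest member has 10 non-hydrogen atoms.

The reactant is a carbamic acid whose nitrogen, N6, bears three carbons: a methyl group, C1 and C2. C1 is the acid carbon, with a hydroxyl group and a double bond to O5. C2 is the carbon of a cyano group, triple-bonded to a nitrogen that carries no label. O5 is bound to C1 alone. Neither drawn structure carries a formal charge. The chain O5, C1, N6, C2 runs through the acid carbon and the nitrogen, with O5 and C2 at its ends. C2-O5 forms between those two ends, and N6-C2 breaks in the same step. N6-C1 rises to a double bond, and C1-O5 drops to a single bond. At the saddle point the reacting atoms C2, O5, C1 and N6 form a ring of four atoms. New in the product are the cyano group on O5 and the N6-C1 double bond: O5 now links C1 to C2, N6 bears the methyl group and C1, and C1 bears the hydroxyl group, N6 and O5.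

Both barriers count from the minimum at the reactant end of the path, at B3LYP-D3(BJ)/def2-SVP in the gas phase, with geometries and harmonic frequencies of that level; in this class one molecule passes through the saddle point. No vibration is ever at rest; what all of them keep at absolute zero is the zero-point energy, and its change enters the barrier. A correction of -1.6 kcal/mol leads from this step's barrier of 64.0 kcal/mol in electronic energy to 62.4 kcal/mol with zero-point energy. 111 steps of the class are counted: their median correction is -2.5 kcal/mol, and four of five run from -2.8 kcal/mol to -1.6 kcal/mol; this step's correction lies at the upper end of that range. Taking 2.5 kcal/mol off the electronic barrier of each of these steps gave the one with zero-point energy to within 0.9 kcal/mol in at least four cases in five: the margin to keep. Applied here the rule yields 61.5 kcal/mol, the calculation 62.4 kcal/mol; that leaves 0.9 kcal/mol, which is inside the margin.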